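In `C[C@@H]1[C@H](c2ccccc2)[C@@H:8]2[CH:2]=[CH:9][C@H:6]1[C:5](=O)[O:7]2`, the carbon next to C8 carries a phenyl group and the carbon next to C6 carries a methyl group. C5 is the carbonyl carbon of a lactone bridge, bound directly to C6 and tied through O7 to C8. C8 and C6 are also linked by C2 and C9, which share the double bond of the bicycle. The step as drawn is `C[C@@H]1[C@H](c2ccccc2)[C@@H:8]2[CH:2]=[CH:9][C@H:6]1[C:5](=O)[O:7]2>>O=[C:5]=[O:7].C[C@@H]1[C@H](c2ccccc2)[CH:8]=[CH:2][CH:9]=[CH:6]1`. As drawn, from left to right, this step is a retro-Diels-Alder loss of carbon dioxide from the bicyclic adduct of a 2-pyrone and an alkene. C6-C5 and C8-O7 break, C9-C2 drops to a single bond, C6-C9 and C2-C8 rise to double bonds, and O7-C5 rises to a double bond. The product ring has six members.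

The forecaster reasoned that C6-C5 and C8-O7 were coupled through a single cyclic array of electrons. The path should therefore run in one stage through one transition state, with no intermediate. The forecaster expected C8-O7 to lengthen first and C6-C5 to follow. It reasoned that carboxylate character emerging on C5 and O7 would ease the stretching of C8-O7. It thought that radical or cationic character at C8 would spread into the neighbouring C9-C2 double bond. C6-C5 was thought to have neither advantage as strongly. The forecaster pictured both bonds much elongated and the carbon dioxide unit nearly linear at the transition state, and it concluded that this transition state would be late. The forecaster judged that the methyl and phenyl groups would be spectators and would nudge the barrier slightly down.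

The path is now followed from its reactant end. Barriers are counted from the minimum at the reactant end of the path; unless something else is named they are given in electronic energy, in the gas phase, at B3LYP-D3(BJ)/def2-SVP. Charges are IAO charges and bond orders are Wiberg bond orders in the IAO basis. Where does the transition state lie? The transition state lies at 52% of the stretch of the path in which the bonds change. The bonds to read there are C6-C5 and C8-O7: 52% into the stretch of the path in which the bonds change, the electronic energy at B3LYP-D3(BJ)/def2-SVP in the gas phase stands at 31.5 kcal/mol above the minimum at the reactant end of the path; C6-C5 is 1.77 Å long (bond order 0.61), C8-O7 is 2.22 Å long (0.26).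

Do C6-C5 and C8-O7 change together or one after the other? The blind forecast that C8-O7 would change before C6-C5 along the path holds: along the path C6-C5 lags behind C8-O7. Their midpoints can be placed on the stretch: C8-O7 is half changed at 38% of the stretch of the path in which the bonds change, while C6-C5 is half changed at 60% of that stretch. The blind forecast that the transition state would be late does not hold: the two breaking bonds have made 54% of their change in bond order at the transition state, on average: by that measure (under 40% early, over 60% late) it is central; where it lies on the way, in per cent of the stretch, is another measure. For the form of the profile, the blind forecast that the path would run in one stage holds: the path runs in one stage.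

How high is the climb? The calculation gives a 38.3 kcal/mol barrier in electronic energy above the minimum at the reactant end of the path at ωB97M-V/def2-TZVP//B3LYP-D3(BJ)/def2-SVP in the gas phase. The path itself carries a 31.5 kcal/mol barrier in electronic energy above the minimum at the reactant end of the path at B3LYP-D3(BJ)/def2-SVP in the gas phase. The blind forecast of 32.0 kcal/mol for the barrier in electronic energy above the minimum at the reactant end of the path at B3LYP-D3(BJ)/def2-SVP in the gas phase came out 0.5 kcal/mol too high, which counts as a hit.

At the close of the stretch, C6-C5 and C8-O7 are read once more: 100% into the stretch of the path in which the bonds change, the electronic energy at B3LYP-D3(BJ)/def2-SVP in the gas phase stands at 11.9 kcal/mol above the minimum at the reactant end of the path; C6-C5 is 2.38 Å long (bond order 0.08), C8-O7 is 2.53 Å long (0.02). The point at 100% of that stretch is not the path's end: its energy stands 20.2 kcal/mol above the minimum at the product end of the path. The step comes out with a reaction energy of -8.3 kcal/mol in electronic energy between the minima at the two ends of the path at B3LYP-D3(BJ)/def2-SVP in the gas phase.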